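What happens to the bonds when this nitro compound comes apart, and how high is the climb?

Let us start with the drawing: `C1C[C:2]([N+:4](=[O:9])[O-:8])([CH:3]2CCC2)C1>>[O:9]=[N:4][OH:8].C1C[C:2](=[C:3]2CCC2)C1`. The reactant `[O:9]=[N+:4]([O-:8])[C:2]1([CH:3]2CCC2)CCC1` holds two four-membered rings joined by a single bond. C2 belongs to one ring and bears the nitro group. C3 belongs to the other ring, stands next to C2 and bears the hydrogen H3. The nitro group offers two oxygens, O8 and O9.

As drawn, from left to right, this step is a five-centre loss of nitrous acid from a nitroalkane.

Reading the two sides against each other, H3-O8 forms, H3-C3 breaks and C2-N4 breaks. Between the two rings, C3-C2 rises to a double bond. That leaves open questions. How far has each bond got at the saddle point? Does the hydrogen travel on its own, or while the nitrogen departs?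

Begin with the geometry. The starting structure has H3-C3 measuring 1.10 Å at the reactant end of the path and C2-N4 measuring 1.53 Å. The optimised saddle point has lengths of 1.32 Å for H3-O8 and 1.30 Å for H3-C3 and 2.35 Å for C2-N4 at the transition state, along with an angle H3-C3-C2-N4 of 0° at the transition state.

To follow the progress of each bond, note that the bond orders are of Wiberg's kind, in the IAO basis and the charges are IAO charges, at B3LYP-D3(BJ)/def2-SVP. H3-O8 has made 48% of its change in bond order at the transition state, and H3-C3 has made 53% of its change in bond order. C2-N4 has made 80% of its change in bond order. Comparing these bonds, at the transition state, H3-O8 is less advanced than C2-N4, and at the transition state, H3-C3 is less advanced than C2-N4. Along the path H3-C3 and H3-O8 change together. Along the path the bonds change in one stage. The bonds around them show C3-C2 with a bond order of 1.37 at the transition state, N4-O8 with a bond order of 1.34 and O9-N4 with a bond order of 1.67.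

Where between reactant and product does this point lie? On average the three forming and breaking bonds stand at 61% of their change in bond order, and the saddle point is late.

What happens to the charge on the departing nitrogen? The calculation assigns 0.55 e on N4 at the reactant end of the path, set against 0.25 e on N4 at the transition state.

Now, how high is the pass? Here the level is ωB97M-V/def2-TZVP//B3LYP-D3(BJ)/def2-SVP in the gas phase, energies are told in electronic energy and a barrier is measured from the reactant at its lowest located minimum, save where something else is named. The step has to cross a barrier of 48.9 kcal/mol at ωB97M-V/def2-TZVP//B3LYP-D3(BJ)/def2-SVP in the gas phase, in electronic energy, above the reactant at its lowest located minimum.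

And where does the step end? Its balance is a 24.9 kcal/mol reaction energy at ωB97M-V/def2-TZVP//B3LYP-D3(BJ)/def2-SVP in the gas phase, in electronic energy, between the separate, relaxed molecules of the two sides.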